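Two drawings open the case: `CC(C)=C(C)C[CH:10]=[O:7].[H][H]>>CC(C)=C(C)C[CH2:10][OH:7]`, the first reaction, and `N[CH:8]=[O:9].C=[CH:1][NH2:12]>>C=[CH:1][O:9][CH:8](N)[NH2:12]`, the second reaction. A sceptic grants nothing beyond these drawings yet, and checks each side of each arrow atom by atom.

Start with the first reaction and ask what actually goes in. On the left stand an aldehyde, `CC(C)=C(C)C[CH:10]=[O:7]`, and a hydrogen molecule, `[H][H]`. The aldehyde carbon C10 carries one hydrogen and a double bond to O7. A methylene group ties C10 to a carbon-carbon double bond, and three methyl groups surround that double bond. Now check the right side, `CC(C)=C(C)C[CH2:10][OH:7]`. The three methyl groups, the methylene group and the carbon-carbon double bond all stand there unchanged, and every change lies at the aldehyde end.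

Which bonds change? Ha-Hb breaks. C10-Hb forms, and O7-Ha forms. C10-O7 drops to a single bond. The count comes to two bonds formed and one broken, and the carbon-oxygen bond, which changes its order, belongs to neither tally. The right side has what the left side lacks: a hydroxyl group at O7, and a C10 that bears two hydrogens. The aldehyde has become an alcohol, and the hydrogen molecule has gone into it whole, one atom to each end of the old double bond. C10, O7, Ha and Hb form a ring of four atoms at the transition state. The level is ωB97M-V/def2-TZVP on geometries from B3LYP-D3(BJ)/def2-SVP in the gas phase throughout; each barrier is counted from the separated molecules. Zero-point and thermal terms come from a frequency calculation at B3LYP-D3(BJ)/def2-SVP, at 298.15 K. The barrier of the first reaction, kind by kind, in kcal/mol: 66.6 (electronic energy), 69.6 (with zero-point energy), 67.7 (enthalpy), 76.7 (free energy, harmonic, 1 atm), 74.7 (free energy, low modes after Grimme, 1 M).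

The second reaction gets the same audit, with the same suspicion. On the left stand an amide, `N[CH:8]=[O:9]`, and an amine with a vinyl group on its nitrogen, `C=[CH:1][NH2:12]`. The carbon C8 carries a hydrogen, an amino group and a double bond to O9. The nitrogen N12 bears two hydrogens and is bonded to C1, and C1 is double-bonded to a methylene end. On the right side, `C=[CH:1][O:9][CH:8](N)[NH2:12]`, the atoms have changed partners. The vinyl group is now bonded to oxygen, and N12 is now bonded to the amide carbon.

Again, name the bonds one by one. N12-C1 breaks. C8-N12 forms, and O9-C1 forms. C8-O9 drops to a single bond. Two bonds form here and one breaks, and the carbon-oxygen bond again stays out of that tally. N12 keeps both of its hydrogens, and the carbon-carbon double bond of the vinyl group stands on both sides of the arrow. The right side holds something new: C8 bears two amino groups, a hydrogen and O9, and O9 links C8 to the vinyl group. C8, O9, C1 and N12 form a ring of four atoms at the transition state. From electronic energy to free energy, the second reaction's barrier in kcal/mol reads 62.2 (electronic energy), 64.0 (zero-point energy added), 62.8 (enthalpy), 76.0 (free energy, harmonic, 1 atm), 74.2 (free energy, low modes after Grimme, 1 M). At 298.15 K a move of the standard state from 1 atm to 1 M takes 1.9 kcal/mol (RT ln 24.46) off both free-energy barriers: two molecules become one saddle point in each reaction. Apart from the standard state, the last step moves the first reaction's barrier by -0.1 and the second's by +0.1 kcal/mol: the low modes' treatment after Grimme.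

Lay the two drawings next to each other and audit what they share. Each has a carbon-oxygen double bond that ends as a single bond, two new bonds, one broken bond and a ring of four atoms at the transition state. Each also carries a carbon-carbon double bond unchanged from left to right. The differences are many, and a sceptic lists them all. One reactant of the first reaction is a bare hydrogen molecule, and the second reaction starts from an amide and a vinyl-bearing amine. The broken bond joins hydrogen to hydrogen in the first reaction and nitrogen to carbon in the second. The first reaction ends with a hydroxyl group, and the second ends with a vinyl group on oxygen. Nitrogen appears in the second drawing alone. Hydrogen atoms arrive at carbon and oxygen in the first drawing, and in the second a nitrogen and a carbon arrive there. Side by side, in the first reaction a hydrogen is among the atoms whose bonds form or break, in the second reaction none is; both start from two molecules and end as one; the two are paired because their electronic barriers lie within 5.0 kcal/mol, their heavy atoms within three, they share no molecule and are not of one class. The first reaction's barrier is the higher by 4.4 kcal/mol in electronic energy; in free energy (low modes after Grimme, 1 M) no more than 1.0 kcal/mol lies between the two. Zero-point energy changes the first reaction's barrier less the second's by +1.2, the step to enthalpy by -0.7, the step to free energy by -4.2 and the last step by -0.2 kcal/mol: -3.9 kcal/mol in all, from +4.4 kcal/mol in electronic energy to +0.5 kcal/mol in free energy (low modes after Grimme, 1 M); a plus raises the first reaction's barrier against the second's. No other step moves the gap as far as the step to free energy does; among pairs of this kind (a hydrogen at the changing bonds in one reaction alone; both from two molecules to one) chosen as this one is, computed alike, in which one step leads at all, it is that step in 42 of every 100; the parts of the step to free energy and of zero-point energy have opposite signs. Going from enthalpy to free energy (harmonic, 1 atm) moves the second reaction's barrier by +13.2 and the first reaction's by +9.0 kcal/mol: the second reaction's step is the higher by 4.2 kcal/mol. The first reaction's step from enthalpy to free energy (harmonic, 1 atm), +9.0 kcal/mol, by its parts: +8.4 from translation, +0.8 from rotation, -0.2 kcal/mol from vibrations. Of the second reaction's step of +13.2 kcal/mol from enthalpy to free energy (harmonic, 1 atm), translation gives +10.5, rotation +4.9, the vibrations -2.2 kcal/mol. The gap between the two steps comes from the motion of whole molecules (translation and rotation), 6.2 kcal/mol; 2.0 kcal/mol of it is taken back by the vibrations; the larger of the two differences comes from the motion of whole molecules in 82 of 100 pairs of this kind in which this step leads. In 67 of 100 pairs of this kind the zero-point step is the lower where a hydrogen is among the atoms whose bonds form or break; in this pair it is the other way round; here every pair of the kind is counted, whichever step leads, and only the two zero-point steps are compared.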